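`c1ccc([C:2]#[N+:7][N-:1][C:8](C2OCCO2)=[CH2:5])cc1>>c1ccc([C:2]2=[N:7][N:1]=[C:8](C3OCCO3)[CH2:5]2)cc1`

`c1ccc([C:2]#[N+:7][N-:1][C:8](c2cccnc2)=[CH2:5])cc1>>c1ccc([C:2]2=[N:7][N:1]=[C:8](c3cccnc3)[CH2:5]2)cc1`

As drawn, from left to right, either reaction is a 1,5-electrocyclisation of an N-vinyl nitrile imine.

The single change between the two structures lies on C8: the 1,3-dioxolan-2-yl member carries there a saturated five-membered ring with two oxygen atoms, bound through the carbon between them, and the 3-pyridyl member carries a six-membered ring with one nitrogen atom, bound through a ring carbon one atom removed from that nitrogen. The rest of the drawing is common to both. Each reactant holds a chain of five atoms: C2, N7, N1, C8 and C5. C2 carries a phenyl ring and is drawn with a triple bond to N7, which bears the formal positive charge. N1 bears the formal negative charge and is singly bound to N7 and to C8, and C8 is doubly bound to the methylene end C5. In either reaction the two ends of the chain join: the new bond C2-C5 forms, and no bond breaks. N1-C8 rises to a double bond, C8-C5 drops to a single bond, and C2-N7 is drawn double in the product. The varied group stands next to C5, one end of the new bond; its own carbon neighbour C8 takes part in no new bond, while two bonds at C8 change as drawn. Each product is a neutral five-membered ring of those same five atoms, with the phenyl ring on C2 and a methylene group at C5 between C2 and C8.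

Both kinds of energy are asked on one set of geometries, optimised at B3LYP-D3(BJ)/def2-SVP, with the harmonic frequencies from there; both members' barriers are counted from the reactant at its lowest located minimum; the level and the medium stay the same throughout: B3LYP-D3(BJ)/def2-SVP, in the gas phase; at 1.0 kcal/mol or less a gap counts as too close to call; a zero-point-corrected energy holds the electronic energy and the zero-point energy of the harmonic vibrations.

In electronic energy one finds a barrier of 18.5 kcal/mol for the 1,3-dioxolan-2-yl member and of 16.0 kcal/mol for the 3-pyridyl member; the 3-pyridyl member's is the lower by 2.5 kcal/mol.

In the zero-point-corrected energy the barrier is 17.8 kcal/mol for the 1,3-dioxolan-2-yl member and 15.4 kcal/mol for the 3-pyridyl member; between the two lies a gap of 2.4 kcal/mol, the 3-pyridyl member being the lower.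

Going from electronic energy to the zero-point-corrected energy, the barrier of the 1,3-dioxolan-2-yl member moves by -0.7 kcal/mol, that of the 3-pyridyl member by -0.6 kcal/mol: the gap (the 3-pyridyl member's barrier less the 1,3-dioxolan-2-yl member's) goes from -2.5 kcal/mol to -2.4 kcal/mol and so moves by 0.1 kcal/mol.

Among 86 counted pairs that 59 reactions of the class form, the median size of a barrier's move is 0.6 kcal/mol, that of a gap's move 0.1 kcal/mol; 0.1 kcal/mol or less holds for eight of ten gaps; the order that is called in electronic energy, in 41 pairs, stands in the zero-point-corrected energy in 36, is turned round in none and is too close to call in 5; this pair is among those counted.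

For a further pair of this class, carry the gap over from electronic energy to the zero-point-corrected energy unchanged and allow 0.1 kcal/mol, which covers eight cases of ten; a single barrier is another matter: its median move, 0.6 kcal/mol, is at least twice the gap's, 0.1 kcal/mol; these numbers are on the change of the kind of energy alone, not on how true the harmonic treatment is.

Here the gap moves by 0.1 kcal/mol and so lies within the 0.1 kcal/mol that eight of ten keep; the 3-pyridyl member has the lower barrier in electronic energy and in the zero-point-corrected energy alike: the order holds.

How often such an estimate holds was counted on some computed cases of the class; for further cases it may hold less often.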